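The molecule is `CS(=O)([CH2:4][C:5](=[O:3])[N:1]1[CH2:2]Cc2nc(OCc3c(noc3C)-c3ccc(F)cc3)ccc2[CH2:6]1)=O`. An isoxazole ring carries a methyl group next to its oxygen, a fluorophenyl group next to its nitrogen, and between them a methylene that leads through an ether oxygen to a pyridine ring. That pyridine is fused to a saturated ring holding N1, with the methylene C6 joined directly to the pyridine and the methylene C2 reached through one further methylene. N1 bears the acyl group: C5 carries O3 and the methylene C4, and C4 carries a methylsulfonyl group. The axis of the motion is C5-N1, where the carbonyl group meets the saturated ring. The step is a rotation about the bond from carbon to nitrogen in a tertiary amide. Before the turn C6 stands on the side of O3, and after the turn C2 does. OrbMol v2 (a neural network potential) provided the energies and coordinates.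

The forecaster began from the ring around N1, whose carbons C2 and C6 are tied back and take up little room. It judged that the rotamers differ only in which ring carbon faces O3, left them about equal in energy, and took the barrier to be essentially the loss of amide resonance in an ordinary dialkyl amide. The sulfonyl group on C4 was thought to withdraw electrons, leaving C5 hungrier for the nitrogen lone pair and nudging the barrier up. Against this, the bulk of the C4 substituent was held to strain the planar form, a strain relieved at the twisted saddle, which nudged the barrier down. C6 seemed slightly less donating than C2 owing to its aromatic ring, a further small weakening of the resonance. Weak contacts between sulfonyl oxygens and ring hydrogens were expected to persist through the turn, and the effects were judged to cancel almost entirely. At the saddle N1 was pictured as pyramidal with the resonance gone, the axis stretching to nearly a single bond.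

The potential was built to copy ωB97M-V/def2-TZVPD. C5-N1 runs from 1.35 Å through 1.43 Å in the transition structure to 1.35 Å. On the axis at the transition state the forecaster offered 1.45 Å, which is 0.02 Å too long. The torsion O3-C5-N1-C2 moves from about -175° before the turn to 60° in the transition structure and to about 0° after the turn, and the torsion O3-C5-N1-C6 reads -62° at the saddle point, against about 5° before the turn and about -170° after the turn. At the saddle point both groups on N1 lean toward O3, one on each face of the carbonyl plane. The total of the bond angles around N1 goes from 360° before the turn to about 330° at the saddle and to 359° after the turn. C5-O3 comes to 1.20 Å at the transition state, against 1.22 Å before the turn and 1.22 Å after the turn, and C5-C4 moves from 1.52 Å before the turn to 1.51 Å at the saddle and to 1.52 Å after the turn.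

Counting starts at the starting form, with gas-phase electronic energy. The turn costs a barrier of 17.3 kcal/mol. One starting conformer stands behind the barrier. The end lies at 0.5 kcal/mol against the start, which counts as level. Just one of the two paths over the top was followed. On the barrier the forecaster named 16.5 kcal/mol, which is 0.8 kcal/mol too low.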